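How high is the barrier in this one step between the substrate and the chloroacetamide? The step as drawn: `c1c([C@H]2c3cc(sc3C[N:6](C2)C)[N+](=O)[O-])ccc(Cl)c1.O=C([CH2:5][Cl:1])NC>>CNC(=O)[CH2:5][N@@+:6]1(C)Cc2sc([N+](=O)[O-])cc2[C@H](c2ccc(Cl)cc2)C1.[Cl-:1]`. What happens here is a displacement of halide from an alkyl halide by a tertiary amine.

Start with the left side. The substrate holds a six-membered ring fused to a thiophene, and that thiophene carries a nitro group. A chlorophenyl group sits on one carbon of the six-membered ring. N6 is the ring nitrogen, and it bears a methyl group and two ring carbons, which gives it three carbon neighbours. In the chloroacetamide, C5 is a methylene carbon joined to the amide carbonyl carbon and to Cl1. On the right side, N6 has four carbon neighbours and a formal positive charge, and Cl1 stands alone as chloride. So one bond forms, N6-C5, and one breaks, C5-Cl1.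

Both bonds share C5, and the open questions sit there. How long is each bond at the transition state, and how much bonding does each carry? Which partner gives electrons?

Here, GFN2-xTB yielded charges and Wiberg bond orders. The chloroacetamide has a C5-Cl1 length of 1.79 Å in the path's first minimum. The computation yields N6-C5 at 1.97 Å and C5-Cl1 at 2.37 Å in the transition structure. The bonding in these two stretched links comes to an N6-C5 bond order of 0.40 and a C5-Cl1 bond order of 0.46. As for the electrons, the substrate has given up charge at the transition state, and the chloroacetamide has taken up charge at the saddle point.

Now for the height of the step. The source of the energies and coordinates is a neural network potential named OrbMol v2. For the energy, energies are gas-phase electronic energy, measured from the two partners' complex, where nothing else is named. This step comes out with a 32.5 kcal/mol barrier. The path began from one starting conformer. The potential aims to copy ωB97M-V/def2-TZVPD.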